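What did the forecaster have to work with? It had the two drawn molecules, the list of bonds that change, the method and the medium, and the questions. No energy, no length and no bond order lay before it. Whatever it said came from the structures alone.

Those structures can be read by anyone. Partner A is `[CH2:1]=[C:8](Cl)[CH:5]=[O:2]`, which bears C1, O2, C5 and C8, and partner B is `[CH:7]1=[CH:6]OCCC1`, which bears C6 and C7. In partner A a chlorine sits on C8, a methylene carbon C1 is double-bonded to C8, and the aldehyde carbon C5 carries the oxygen O2. Partner B is a six-membered ring with one oxygen, and that oxygen is bonded directly to C6 of the double bond C7-C6. In the product, `Cl[C:8]1=[CH:5][O:2][C@@H:6]2OCCC[C@@H:7]2[CH2:1]1`, C1-C7 forms and O2-C6 forms, so a second ring is fused onto that of partner B, and C6 ends up bonded to two oxygen atoms.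

From this the forecaster reasoned that chlorine and carbonyl group should leave partner A poor in electrons. It reasoned that the ring oxygen should make partner B rich in electrons, and that C7 should carry the greatest density. The forecaster expected C7 to reach for C1 while O2 would close on C6 only afterwards. The positive character growing on C6 was thought to be steadied by the ring oxygen, so the carbon-oxygen distance should remain the longer of the two at the saddle point. The forecaster judged that a pairing matched in this way should cost a low to moderate climb from the separated molecules. With one of the two new bonds still long, it concluded that the saddle point would come early.

What has to be known to test the geometry? To begin with, the distance between the two carbon atoms. The optimised saddle point, a ring of six reacting atoms in the exo arrangement, shows a C1-C7 distance of 1.95 Å at the transition state. On this carbon-carbon contact, the forecast of 2.10 Å for C1-C7 is 0.15 Å longer than the calculated value and counts as a hit. For scale, the same pair of atoms reaches a C1-C7 distance of 1.54 Å at the product end of the path.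

Then the oxygen end. Here the structure has an O2-C6 distance of 2.41 Å at the transition state. The forecast of 2.60 Å for O2-C6 is 0.19 Å longer than the calculated value. The finished bond comes to an O2-C6 distance of 1.44 Å at the product end of the path.

A distance says where atoms are. How much bonding is there? That needs a definition: the bond orders are of Wiberg's kind, in the IAO basis and the charges are IAO charges, at B3LYP-D3(BJ)/def2-SVP. By this measure the bond order of C1-C7 at the transition state, 0.53, is larger than that of O2-C6, 0.17. Counted against the whole change of each bond, C1-C7 stands at 53% of its change in bond order at the transition state, and O2-C6 stands at 18% of its change in bond order. The calculation also yields a synchronicity of 0.51 at the transition state, and the path runs in one stage.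

Where on the way from reactants to product does the saddle point lie? The number to ask for is the average: the two forming bonds have made 36% of their change in bond order on average at the transition state. As to its position, the blind forecast that the transition state would be early holds: the saddle point is early.

There remains the height, and a height needs a convention: energies are given in electronic energy at B3LYP-D3(BJ)/def2-TZVP//B3LYP-D3(BJ)/def2-SVP in the gas phase, unless something else is named, and a barrier is counted from the separated molecules. What does each molecule pay to take up its shape at the saddle point, and what do the two get back from each other? In the split of the barrier at the geometry's own level, the 17.9 kcal/mol of electronic energy to distort partner A, the 10.4 kcal/mol of electronic energy to distort partner B and the electronic interaction energy of -13.9 kcal/mol between them add up to the barrier of 14.4 kcal/mol in electronic energy above the separated molecules at B3LYP-D3(BJ)/def2-SVP in the gas phase. How far below the reactants does the product lie? The computed answer is a reaction energy of -27.6 kcal/mol in electronic energy between the separate, relaxed molecules of the two sides at B3LYP-D3(BJ)/def2-TZVP//B3LYP-D3(BJ)/def2-SVP in the gas phase. With the larger basis set on the same geometry the climb comes out as a barrier of 17.1 kcal/mol in electronic energy above the separated molecules at B3LYP-D3(BJ)/def2-TZVP//B3LYP-D3(BJ)/def2-SVP in the gas phase. Regarding that height, the blind forecast of 14.0 kcal/mol for the barrier in electronic energy above the separated molecules at B3LYP-D3(BJ)/def2-TZVP//B3LYP-D3(BJ)/def2-SVP in the gas phase lies 3.1 kcal/mol under the calculated value. With the geometries unchanged, a better level, ωB97M-V/def2-TZVP, gives this step a barrier of 21.0 kcal/mol and a reaction energy of -35.0 kcal/mol.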